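Let us start at the reactant end of the path, where the two partners lie side by side and every bond is still as drawn. One partner is the vinyl azide `C=C[N:8]=[N+:6]=[N-:4]`. Its three nitrogens run in a chain: N8 carries the vinyl group, N6 sits in the middle with a formal positive charge, and N4 is the terminal atom with a formal negative charge. The other partner is the alkene `C[C:7](C)=[CH2:2]`. Here C7 carries two methyl groups, and C2 is the methylene end.

What has to happen to reach `C=C[N:8]1[N:6]=[N:4][CH2:2][C:7]1(C)C`? Read it off the drawings. N8-C7 forms and N4-C2 forms, which gives you two new bonds. C7-C2 drops to a single bond, and so does N8-N6. N6-N4 is drawn double on both sides, but by its computed bond order it is also on the list of bonds that change. The product is a ring made of N8, N6, N4, C2 and C7, and in it the two methyl groups stand on the carbon next to the nitrogen that holds the vinyl group. At the transition state the reacting atoms form a ring of five atoms.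

So you have three questions to carry along the path. Where on it does the transition state lie? How high is it? And do the bonds change in one go or in separate phases?

You need two conventions for the walk. For the bonds, bond orders are Wiberg bond orders in the IAO basis and charges are IAO charges. For the energies, unless something else is named, an energy here is an electronic energy at B3LYP-D3(BJ)/def2-SVP in the gas phase, and a barrier is counted from the complex of the two partners.

Now move along and look at the two gaps between nitrogen and carbon. How wide are they at an opening point of the stretch? 25% into the stretch of the path in which the bonds change, the electronic energy at B3LYP-D3(BJ)/def2-SVP in the gas phase stands at 17.1 kcal/mol above the complex of the two partners; N8-C7 is 2.36 Å long (bond order 0.14), N4-C2 is 2.31 Å long (0.20).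

Where is the top? In the calculation, the transition state lies at 42% of the stretch of the path in which the bonds change, and judged by how far the bond changes have come, the transition state is early. As for the height, the path's own level gives a 19.1 kcal/mol barrier in electronic energy above the complex of the two partners at B3LYP-D3(BJ)/def2-SVP in the gas phase. A single-point energy on the same geometry returns a 25.0 kcal/mol barrier in electronic energy above the complex of the two partners at ωB97M-V/def2-TZVP//B3LYP-D3(BJ)/def2-SVP in the gas phase.

What about the course of the bond changes? The computed profile says that along the path the bonds change in one stage. You can also ask of each new bond where its midpoint falls: N8-C7 reaches half of its change at 60% of the stretch of the path in which the bonds change, and N4-C2 reaches half of its change at 50% of that stretch.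

Now go past the top and look at the same two contacts again, this time on the product side of the path, with the ring closing. How do lengths, bond orders and energy stand there? 77% into the stretch of the path in which the bonds change, the electronic energy at B3LYP-D3(BJ)/def2-SVP in the gas phase stands at 4.2 kcal/mol above the complex of the two partners; N8-C7 is 1.91 Å long (bond order 0.65), N4-C2 is 1.66 Å long (0.86).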